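Note to self, reading the structures as drawn: `[Cl:6][C:4][Cl:8].COC(=O)CC[C:7]#[CH:2]>>COC(=O)CC[C:7]1=[CH:2][C@@:4]1([Cl:6])[Cl:8]`. At the reacting atoms, C4 carries two chlorines, Cl6 and Cl8, and no other neighbour; C2 carries one hydrogen; C7 carries a chain of two methylene groups that ends in a methyl ester. As drawn, from left to right, this step is an addition of a singlet carbene to an alkyne (a cyclopropene forms).

Left side, two molecules. `[Cl:6][C:4][Cl:8]` is dichlorocarbene: C4 is a neutral carbon with two bonds, one to each chlorine. `[CH:2]#[C:7]CCC(=O)OC` is a methyl ester and a terminal alkyne, with C2 as its end carbon and C7 as its inner alkyne carbon, the two joined by a triple bond. The ester carbonyl carbon stands three bonds away from C7. Right side, one molecule: `COC(=O)CC[C:7]1=[CH:2][C:4]1([Cl:6])[Cl:8]`, a cyclopropene, with its three-membered ring. C4-C2 and C4-C7 are the two new bonds, and C4 now has four neighbours: Cl6, Cl8, C2 and C7. No bond is gone outright: C2-C7 is drawn triple on the left and double on the right, where it lies inside the ring.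

Electronic energies in the gas phase are used throughout; one set of geometries, optimised at B3LYP-D3(BJ)/def2-SVP, serves both levels; by reaction energy is meant the difference between the separate, relaxed molecules of the two sides. This step's reaction energy is -74.8 kcal/mol at B3LYP-D3(BJ)/def2-SVP and -67.6 kcal/mol at ωB97M-V/def2-TZVP; the shift is +7.2 kcal/mol. Among the 239 steps counted for this class, the median shift is +6.1 kcal/mol, with eight of ten between +5.0 kcal/mol and +7.3 kcal/mol; this step is among those counted and lies inside that span. As to a further step of the class, add 6.1 kcal/mol to its reaction energy at B3LYP-D3(BJ)/def2-SVP to estimate the one at ωB97M-V/def2-TZVP, allowing 1.2 kcal/mol, that span's farthest reach from its median; the margin tells how well the one level can stand in for the other in this class, not how accurate either is. Applied to this step, the rule turns -74.8 kcal/mol into -68.7 kcal/mol (plus 6.1 kcal/mol); the value computed at ωB97M-V/def2-TZVP is -67.6 kcal/mol; the two values lie 1.1 kcal/mol apart, inside the margin.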